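`O=C1CC[N+:6](=[CH2:1])[N-:8]1.COC(=O)C[C:7]#[CH:3]>>COC(=O)C[C:7]1=[CH:3][CH2:1][N:6]2CCC(=O)[N:8]21`

`O=C1CC[N+:6](=[CH2:1])[N-:8]1.Fc1c(F)c(F)c([C:7]#[CH:3])c(F)c1F>>O=C1CC[N:6]2[CH2:1][CH:3]=[C:7](c3c(F)c(F)c(F)c(F)c3F)[N:8]12`

The pair shown is made of two reactions of a single class: each time, from left to right as drawn, a 1,3-dipolar cycloaddition of an azomethine imine to an alkyne.

Same in both reactions: the left-hand side holds the azomethine imine, a five-membered ring made of a carbonyl carbon, two methylene carbons and two adjacent nitrogens. N6 carries the formal plus charge and a double bond to the exocyclic methylene carbon C1. N8 carries the formal minus charge and is bonded to the carbonyl carbon. Its partner on the left is a terminal alkyne each time, with C3 bearing the hydrogen and C7 bearing the group that varies. The right-hand side is one neutral bicyclic molecule, whose two five-membered rings share a nitrogen-nitrogen bond.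

Told once for both: C1-C3 forms and N8-C7 forms, and the new ring closes through C1, C3, C7, N8 and N6. No drawn bond is lost outright: C1-N6 drops to a single bond, and C3-C7 drops to a double bond. Both formal charges are gone.

The one thing changed is the group on C7, an atom whose bonds change, and it stays on C7 on both sides. In the (methoxycarbonyl)methyl member, C7 is bonded to a methylene carbon, and that methylene carries the ester group, one atom off C7. In the pentafluorophenyl member, C7 is bonded directly to a carbon of the benzene ring, and each of the ring's other five carbons carries a fluorine.

The reaction energies compared are electronic ones, from the single level B3LYP-D3(BJ)/def2-SVP; which member has the lower, that is the more negative, reaction energy is said only for differences above 1.0 kcal/mol; the same structures, those optimised in the gas phase, are used in both media; right-hand side less left-hand side, taken between the separate, relaxed molecules of the two sides: that is either member's reaction energy.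

The (methoxycarbonyl)methyl member has a reaction energy of -65.3 kcal/mol in the gas phase, the pentafluorophenyl member one of -60.8 kcal/mol; the two differ by 4.5 kcal/mol, with the (methoxycarbonyl)methyl member the lower.

In a conductor-like polarizable continuum model of toluene, -60.0 kcal/mol is computed as the reaction energy of the (methoxycarbonyl)methyl member, -56.3 kcal/mol as that of the pentafluorophenyl member, so that the (methoxycarbonyl)methyl member lies 3.7 kcal/mol lower.

The difference, the pentafluorophenyl member's reaction energy less the (methoxycarbonyl)methyl member's, is what a formal exchange would cost or give: the pentafluorophenyl member's reaction forwards together with the (methoxycarbonyl)methyl member's backwards.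

From the gas phase to the conductor-like model of toluene, +5.3 kcal/mol is the shift of the (methoxycarbonyl)methyl member's reaction energy and +4.5 kcal/mol that of the pentafluorophenyl member's; with its sign, the difference is +4.5 kcal/mol before and +3.7 kcal/mol after the change, 0.8 kcal/mol apart.

For this class the count runs over 263 pairs, which draw on 257 reactions: the median shift of a reaction energy is 3.1 kcal/mol in size, the median change of a difference 0.3 kcal/mol; eight in ten differences change by 0.7 kcal/mol or less; of 197 pairs with a lower member in the gas phase, that member is still the lower in the conductor-like model of toluene in 191, the other one in none, and the call is too close in 6; the pairs counted for the class include this pair.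

On a further pair from this class, the difference in the gas phase serves as the estimate in the conductor-like model of toluene, to within 0.7 kcal/mol eight times out of ten; in 191 of the 197 ranked pairs the lower member stays the same; single reaction energies are shifted at least twice as much, 3.1 kcal/mol against 0.3 kcal/mol in the median; the accuracy of the continuum model is not what these counts test.

This pair: a change of 0.8 kcal/mol in the difference, outside the 0.7 kcal/mol that covers eight pairs in ten; in the gas phase as in the conductor-like model of toluene, the lower reaction energy belongs to the (methoxycarbonyl)methyl member.

How often such an estimate holds was counted on some computed cases of the class; for further cases it may hold less often.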